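`C[Si](C)(C)[C:5]1=[C:9](Cl)[CH2:6][O:8][C:4](=O)[CH2:2]1>>C[Si](C)(C)[C:5]([C:9](Cl)=[CH2:6])=[CH2:2].O=[C:4]=[O:8]`

`COC(=O)c1ccc([C:5]2=[C:9](Cl)[CH2:6][O:8][C:4](=O)[CH2:2]2)cc1>>COC(=O)c1ccc([C:5]([C:9](Cl)=[CH2:6])=[CH2:2])cc1.O=[C:4]=[O:8]`

The two reactions shown share their class: either one, taken from left to right as drawn, is a retro-hetero-Diels-Alder loss of carbon dioxide from a 3,6-dihydro-2-pyranone to a diene.

One group separates the two structures: C5 bears a trimethylsilyl group in the trimethylsilyl member and a 4-(methoxycarbonyl)phenyl group in the 4-(methoxycarbonyl)phenyl member. On the left-hand side of each reaction stands one molecule, a six-membered ring of C2, C4, O8, C6, C9 and C5, in which C4 is a carbonyl carbon and C9 carries chlorine. On the right-hand side stand two molecules: carbon dioxide, made of C4, O8 and the carbonyl oxygen, and an open-chain diene with the carbon sequence C2, C5, C9, C6. Two bonds of the ring break in both members, C2-C4 and C6-O8, and the ring is gone. C2-C5 rises to a double bond, C9-C6 rises to a double bond and O8-C4 rises to a double bond, while C5-C9 drops to a single bond. The changed group sits directly on C5, an atom whose bonds change, on both sides of each reaction. C5 is next to C2, an end of the broken C2-C4 bond; on the right-hand side it is an inner carbon of the diene. In the trimethylsilyl member, silicon is the atom bonded to C5. In the 4-(methoxycarbonyl)phenyl member, a benzene ring carbon is bonded to C5, and the ester group stands further off, at the ring position opposite that carbon.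

Either member's reaction energy is a difference between the separate, relaxed molecules of the two sides: right-hand side less left-hand side; a difference of 1.0 kcal/mol or less is too close to call; above that, the lower reaction energy is the more negative or less positive one; structures are not part of the comparison: reactants and products are those optimised at B3LYP-D3(BJ)/def2-SVP for both levels; what is compared throughout is the electronic reaction energy in the gas phase. The trimethylsilyl member has a reaction energy of 4.9 kcal/mol at B3LYP-D3(BJ)/def2-SVP, the 4-(methoxycarbonyl)phenyl member one of 3.0 kcal/mol; the two differ by 1.9 kcal/mol, with the 4-(methoxycarbonyl)phenyl member the lower. At B3LYP-D3(BJ)/def2-TZVP the reaction energy of the trimethylsilyl member is -1.7 kcal/mol and that of the 4-(methoxycarbonyl)phenyl member -3.7 kcal/mol: a difference of 2.0 kcal/mol, and the 4-(methoxycarbonyl)phenyl member lies lower. On paper, the 4-(methoxycarbonyl)phenyl member's reaction forwards and the trimethylsilyl member's backwards add up to an exchange, whose energy is the 4-(methoxycarbonyl)phenyl member's reaction energy less the trimethylsilyl member's. From B3LYP-D3(BJ)/def2-SVP to B3LYP-D3(BJ)/def2-TZVP, -6.6 kcal/mol is the shift of the trimethylsilyl member's reaction energy and -6.7 kcal/mol that of the 4-(methoxycarbonyl)phenyl member's; the difference was -1.9 kcal/mol and becomes -2.0 kcal/mol: a change of 0.1 kcal/mol. For this class the count runs over 387 pairs, which draw on 306 reactions: one reaction energy shifts by 6.6 kcal/mol and a pair's difference by 0.3 kcal/mol (median sizes); in eight pairs out of ten the difference changes by 0.8 kcal/mol at most; a lower member is named at B3LYP-D3(BJ)/def2-SVP in 285 pairs; at B3LYP-D3(BJ)/def2-TZVP that member stays lower in 259, gives way in none, and the call is too close in 26; this pair is part of that count. In the case of one more pair from this class, the difference at B3LYP-D3(BJ)/def2-TZVP can be put equal to the one at B3LYP-D3(BJ)/def2-SVP, a rule that is off by 0.8 kcal/mol or less eight times out of ten; in 259 of the 285 ranked pairs the lower member stays the same; one reaction energy alone shifts by 6.6 kcal/mol in the median, at least double the 0.3 kcal/mol of a difference; whether either level is right in itself, these counts do not say. The rule, applied to this pair, misses by 0.1 kcal/mol, within the 0.8 kcal/mol allowed; at B3LYP-D3(BJ)/def2-SVP as at B3LYP-D3(BJ)/def2-TZVP, the lower reaction energy belongs to the 4-(methoxycarbonyl)phenyl member.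

How often such an estimate holds was counted on some computed cases of the class; for further cases it may hold less often.

On the same geometries ωB97M-V/def2-TZVP gives reaction energies of +3.2 kcal/mol for the trimethylsilyl member and +1.3 kcal/mol for the 4-(methoxycarbonyl)phenyl member. Whether the step for the trimethylsilyl member is uphill or downhill therefore depends on the level.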